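The forecaster could see the structures of the substrate and the methyl radical, the bonds that change, the level and the medium; it could see no number of the calculation. The step as drawn is `[cH:4]1[cH:8][c:9](Oc2ccc(C(c3ccccc3)=O)cc2)ccc1S(=O)(C)=O.[CH3:3]>>c1(ccc(O[C:9]2=CC=C([CH:4][C@H:8]2[CH3:3])S(C)(=O)=O)cc1)C(c1ccccc1)=O`. As drawn, the step is an addition of a small carbon radical to a carbon of a six-membered aromatic ring. The ring carbon C8 carries a hydrogen and lies between C4 and C9, and C9 carries the aryloxy oxygen. The new bond C8-C3 forms between C8 and the methyl carbon C3. The ring bonds C4-C8 and C8-C9 drop to single bonds in the product as drawn.

The forecaster reasoned that C8 would go from flat to tetrahedral. It reasoned that the ring would give up its aromatic stabilisation, and it expected an intrinsic barrier even though the new carbon-carbon sigma bond should make the step exothermic. The forecaster expected the unpaired electron of the product to be shared among C4, C9 and the ring carbon para to C8. The forecaster thought that the aryloxy oxygen on C9 would offer some lone pair stabilisation, but it expected those lone pairs to be partly drawn into the benzoyl-substituted ring. The forecaster assumed that the sulfonyl-bearing carbon would be a node in the spin distribution, so that the methylsulfonyl group should act mainly through its inductive pull. The methyl radical should be slightly nucleophilic, so this electron-poor ring should react a little more easily than benzene. The forecaster judged that the barrier should lie slightly below that of the parent benzene addition. The forecaster reasoned that a moderately exothermic step should have an early transition state, and it expected C8-C3 to be long there.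

On the calculation itself, barriers count from the isolated molecules, as gas-phase electronic energy. The origin of coordinates and energies is OrbMol v2, which is a neural network potential. The two sides of the step differ by a -18.0 kcal/mol reaction energy between the separated, relaxed molecules of the two sides. The addition of the methyl radical to C8 has a 7.5 kcal/mol barrier, and the blind guess of 7.5 kcal/mol for the barrier proved right to the printed digit. The barrier rests on a single initial conformer.

The two ring bonds at C8 come next. The reactant has a C4-C8 distance of 1.38 Å at the reactant end of the path and C8-C9 measuring 1.39 Å at the path's start. The transition state has C4-C8 measuring 1.41 Å at the saddle point and C8-C9 measuring 1.42 Å in the transition structure. The product has C4-C8 of length 1.50 Å at the end of the path and C8-C9 measuring 1.50 Å in the path's last minimum. The new bond appears in the product with C8-C3 of length 1.54 Å at the product end of the path. The saddle point itself shows C8-C3 measuring 2.18 Å in the transition structure, and the forecast of 2.30 Å for C8-C3 ended up 0.12 Å too long. The potential aims to copy ωB97M-V in def2-TZVPD. The energy of the separated reactants was raised by four tenths of a kcal/mol, a correction fitted to DFT on like steps.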